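Notes for later, on this one-molecule rearrangement as drawn: `C/[N:6]=[C:7](\O)[C:8](=O)[OH:4]>>C[N:6]1[C:8](=O)[C:7]1(O)[OH:4]`. What changes in this step is this: a carbon-nitrogen bond forms, a carbon-oxygen bond forms, a carbon-oxygen bond breaks and a carbon-nitrogen double bond becomes a single bond; the class of this step holds steps that start from one molecule, taken from a public data set and computed anew, that share one pattern of such changes with it. In the steps of one class the same bonds change and the same ones share an atom; the members have at most 9 non-hydrogen atoms.

Bonds to make: C8-N6 and C7-O4. Bond to break: C8-O4. C7-N6 drops to a single bond. Now for what sits on these atoms. The reactant is an open chain of three heavy-atom centres with a methyl group at one end and a carboxylic acid group at the other. N6 carries the methyl group and is double-bonded to C7. C7 carries a hydroxyl group and is joined to C8. C8 is the acid carbon, with a carbonyl oxygen and with O4, the hydroxyl oxygen of the acid, which bears a hydrogen. C7 and C8 are neighbours, and the two heteroatoms trade on them: O4 passes from C8 to C7, while N6 keeps C7 and gains C8. At the saddle point the reacting atoms N6, C7, C8 and O4 form a ring of four atoms.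

New in the product is a three-membered ring of N6, C7 and C8. C7 now bears two hydroxyl groups, one of them through O4, and C8 bears the carbonyl oxygen as its only oxygen.

B3LYP-D3(BJ)/def2-SVP, gas phase, for energies, geometries and harmonic frequencies alike; in this class one molecule passes through the saddle point, and both barriers count from the minimum at the reactant end of the path. The energy that vibrations keep at absolute zero, the zero-point energy, differs between starting point and saddle point: that difference is added to the electronic barrier. For this step the calculation gives 81.7 kcal/mol in electronic energy and 78.2 kcal/mol with zero-point energy: its correction is -3.5 kcal/mol. 64 steps of the class are counted: their median correction is -2.2 kcal/mol, and four of five run from -3.2 kcal/mol to -1.3 kcal/mol; this step's correction lies under that range. Taking 2.2 kcal/mol off the electronic barrier of each of these steps gave the one with zero-point energy to within 1.0 kcal/mol in at least four cases in five: the margin to keep. For this step the median correction gives 79.5 kcal/mol, the computed barrier 78.2 kcal/mol: a gap of 1.3 kcal/mol, outside the margin.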